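Let us begin at the reactant end of the path, where every bond is still the one drawn on the left. Here is the reaction in front of you: `COc1ccc([N@H+:5](C)[BH3-:9])cc1.[CH2:7]=[O:3]>>COc1ccc([N:5](C)[BH2:9])cc1.[CH3:7][OH:3]`. As drawn, from left to right, this step is a transfer of two hydrogens from an amine borane to a carbonyl group.

Read the left side with me. In the amine borane `[BH3-:9][N@@H+:5](C)c1ccc(OC)cc1`, N5 carries four groups: the aryl ring with its methoxy group in the para position, a methyl group, the hydrogen H5 and the boron B9. So N5 bears a formal positive charge, and B9 bears a formal negative charge. B9 holds three hydrogens, and H9 is one of them. In the partner `[CH2:7]=[O:3]`, C7 is doubly bonded to O3 and holds two hydrogens.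

Now the right side. In `[CH3:7][OH:3]`, C7 holds three hydrogens and O3 holds one: H9 has come to C7 and H5 to O3. In `[BH2:9][N:5](C)c1ccc(OC)cc1`, N5 no longer carries H5 and B9 no longer carries H9. So two bonds form, H5-O3 and H9-C7, and two break, H5-N5 and B9-H9, while C7-O3 drops to a single bond.

One word on the numbers now. Bond orders are Wiberg bond orders in the IAO basis. Unless something else is named, barriers are counted from the complex of the two partners and given in electronic energy, in the gas phase, at B3LYP-D3(BJ)/def2-SVP.

Put your eye on the four bonds at H5 and H9. 2% of the way along the stretch of the path in which the bonds change, the electronic energy at B3LYP-D3(BJ)/def2-SVP in the gas phase lies 4.1 kcal/mol above the complex of the two partners; H5-O3 measures 1.74 Å (bond order 0.08), H9-C7 measures 2.06 Å (0.08), H5-N5 measures 1.03 Å (0.80), B9-H9 measures 1.24 Å (0.89).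

Where does the transition state lie? 43% of the stretch of the path in which the bonds change lies before the transition state. How high is it? The calculation gives a barrier that comes to 7.7 kcal/mol in electronic energy above the complex of the two partners at B3LYP-D3(BJ)/def2-SVP in the gas phase. Beside it stands a barrier that comes to 12.3 kcal/mol in electronic energy above the complex of the two partners at ωB97M-V/def2-TZVP//B3LYP-D3(BJ)/def2-SVP in the gas phase. How far have the four bonds come there? At the transition state the four forming and breaking bonds stand, on average, at 35% of their change in bond order; under 40% counts as early and over 60% as late, so it is early; the per cent of the stretch measures something else, the place on the way.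

Do H5-O3 and H5-N5 change together or one after the other? Along the path H5-O3 and H5-N5 change together. H5-O3 has made half of its change by 51% of the stretch of the path in which the bonds change, and H5-N5 has made half of its change by 51% of that stretch. And what of B9-H9 and H9-C7, the two bonds at H9? At the transition state, B9-H9 and H9-C7 are about equally far along. Which of the two new bonds has come further at the transition state? At the transition state, H9-C7 is further along than H5-O3. And which of the two breaking bonds? At the transition state, H5-N5 is less advanced than B9-H9. The path runs in one stage.

Turn now to O3 and C7, the two atoms that receive the hydrogens. 74% of the way along the stretch of the path in which the bonds change, the electronic energy at B3LYP-D3(BJ)/def2-SVP in the gas phase lies 9.9 kcal/mol below the complex of the two partners; H5-O3 measures 0.98 Å (bond order 0.76), H9-C7 measures 1.12 Å (0.85), H5-N5 measures 1.68 Å (0.11), B9-H9 measures 1.76 Å (0.11). The point at 74% of that stretch is not the path's end: its energy stands 12.1 kcal/mol above the minimum at the product end of the path. The step has a reaction energy of -22.0 kcal/mol in electronic energy between the minima at the two ends of the path at B3LYP-D3(BJ)/def2-SVP in the gas phase.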